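The opening thought on seeing `C[CH:9]([NH:2][NH:7]C=O)[CH3:3]>>C/[CH:9]=[NH+:2]\[N:7]=C/[O-].[CH4:3]` is that the isopropyl group on nitrogen gives up one of its methyl groups as methane. In the reactant, C9 is the central carbon of the isopropyl group and is bonded to N2. N2 is bonded to N7, and N7 carries both the formyl group and H7. C3 is one of the two methyl carbons on C9. As drawn, C3-H7 forms, and C9-C3 and N7-H7 break. C9-N2 rises to a double bond, as does the bond from N7 to the formyl carbon, and the formyl carbon-oxygen bond drops to a single bond. The organic product carries a positive formal charge on N2 and a negative formal charge on the formyl oxygen, and methane is the other product.

The forecaster pictured a fragmentation in one concerted event. It reasoned that H7 would migrate from N7 to C3 during the cleavage of C9-C3. It thought the electrons left behind would flow into the chain toward the formyl oxygen. The forecaster reasoned that this cleavage should be demanding, because a carbon-carbon single bond to an unactivated methyl group would have to break. It argued that delivery of the hydrogen should be hard too, because a saturated carbon would have no orbital ready to accept it. The forecaster reasoned that the geometry would force a bent transfer of the hydrogen. It judged that a charge-separated product would make the step strongly uphill. It inferred a late transition state from that uphill character. The forecaster expected this transition state to resemble the product. The forecaster guessed a figure for the barrier and for each of the distances C3-H7 and C9-C3.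

The calculation begins with the shape of the reaction coordinate: the path has a single stage, and its saddle point has a single imaginary frequency of 1507i cm-1. For the energies, unless something else is named, an energy here is an electronic energy at ωB97M-V/def2-TZVP on geometries from B3LYP-D3(BJ)/def2-SVP in the gas phase, and a barrier is counted from the minimum at the reactant end of the path. For the step as a whole the calculation has a 21.6 kcal/mol reaction energy in electronic energy between the minima at the two ends of the path at ωB97M-V/def2-TZVP//B3LYP-D3(BJ)/def2-SVP in the gas phase. The reacting molecule has to pass a barrier in electronic energy above the minimum at the reactant end of the path at ωB97M-V/def2-TZVP//B3LYP-D3(BJ)/def2-SVP in the gas phase that comes to 74.0 kcal/mol. The blind forecast of 68.0 kcal/mol for the barrier in electronic energy above the minimum at the reactant end of the path at ωB97M-V/def2-TZVP//B3LYP-D3(BJ)/def2-SVP in the gas phase came out 6.0 kcal/mol too low.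

The geometry of the saddle point comes next. The reactant has C9-C3 measuring 1.53 Å at the reactant end of the path, and the saddle point has C9-C3 measuring 2.28 Å at the transition state. The forecast of 2.15 Å for C9-C3 came out 0.13 Å too short, which counts as a hit. The methane formed has C3-H7 measuring 1.10 Å at the product end of the path, whereas the saddle point has C3-H7 measuring 1.45 Å at the transition state. The forecast of 1.45 Å for C3-H7 came out exactly right, which counts as a hit. The bond that H7 leaves starts with N7-H7 measuring 1.02 Å at the reactant end of the path and stands with N7-H7 measuring 1.28 Å at the transition state. Turning to the imaginary mode, of the stretching of the three forming and breaking bonds in the imaginary mode, C3-H7 makes up 56%, and of the stretching of the three forming and breaking bonds in the imaginary mode, N7-H7 makes up 44%. The remainder is small: of the stretching of the three forming and breaking bonds in the imaginary mode, C9-C3 makes up 1%.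

How far have the bonds come? Here by bond order is meant the Wiberg bond order in the IAO basis, by charge the IAO charge, at B3LYP-D3(BJ)/def2-SVP. The saddle point shows a C3-H7 bond order of 0.41 at the transition state, an N7-H7 bond order of 0.49 and a C9-C3 bond order of 0.38. The link between C9 and N2 shows a C9-N2 bond order of 1.36. The migrating hydrogen carries 0.27 e on H7 at the reactant end of the path and 0.20 e on H7 at the transition state, and the methyl carbon that receives it carries -0.40 e on C3 at the reactant end of the path and -0.61 e on C3 at the transition state. In terms of progress, C3-H7 has made 43% of its change in bond order, and N7-H7 has made 45% of its change in bond order. N7-H7 and C3-H7 are about equally far along at the transition state. For the carbon-carbon bond, C9-C3 has made 62% of its change in bond order at the transition state. On average the three forming and breaking bonds stand at 50% of their change in bond order, with a synchronicity of 0.88 at the transition state. The blind forecast that the transition state would be late does not hold: the saddle point is central.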